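What can be read off the drawings before any number is brought in? The molecules `[CH2:1]=[CH:4][C@H:3](C)[S:5][C:8]#[N:7]` and `[CH2:1]=[CH:4][C@@H:3]([S:5][C:8]#[N:7])C(C)(C)C` differ in one group. In each, C3 is bonded to hydrogen, to S5, to the vinyl carbon C4 and to the varied group: methyl in one member, tert-butyl in the other. S5 carries the cyano carbon C8, and N7 is the nitrogen of that cyano group. In both members S5-C3 breaks, N7-C1 forms, and the reacting atoms form a ring of six atoms at the transition state. The varied group sits directly on C3, an atom that loses a bond.

What should that group do to the barrier? The forecaster reasoned that tert-butyl would sit awkwardly in the cyclic transition state and would push its barrier up. The forecaster thought that this penalty would be mild. The forecaster thought that tert-butyl would press on sulfur in the reactant and that this pressure would ease as C3 flattened. It also reasoned that tert-butyl would be the stronger donor and would help a positive charge building on C3. The forecaster concluded that these two effects would outweigh the penalty and that the tert-butyl member would have the lower barrier by a stated margin.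

What follows is electronic energy at ωB97M-V/def2-TZVP on geometries from B3LYP-D3(BJ)/def2-SVP in the gas phase wherever nothing else is named, with each barrier counted from the reactant at its lowest located minimum. The blind forecast that the tert-butyl member would have the lower barrier does not hold: the barrier in electronic energy above the reactant at its lowest located minimum at ωB97M-V/def2-TZVP//B3LYP-D3(BJ)/def2-SVP in the gas phase for the methyl member, 26.5 kcal/mol, is lower than that for the tert-butyl member, 28.7 kcal/mol. On the size of the gap, the blind forecast of 1.5 kcal/mol for the gap by which the tert-butyl member would lie below the other, both barriers taken in electronic energy above the reactant at its lowest located minimum at ωB97M-V/def2-TZVP//B3LYP-D3(BJ)/def2-SVP in the gas phase, came out 3.7 kcal/mol too large. What does the swap of groups do, counted from one member to the other? The barrier in electronic energy above the reactant at its lowest located minimum at ωB97M-V/def2-TZVP//B3LYP-D3(BJ)/def2-SVP in the gas phase of the tert-butyl member lies 2.2 kcal/mol above that of the methyl member.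

What has to be known next is what each transition state looks like. By bond order is meant the Wiberg bond order in the IAO basis, at B3LYP-D3(BJ)/def2-SVP. The two bonds to ask about are S5-C3, on the carbon that bears the group, and then N7-C1. At the transition state of the methyl member, S5-C3 is further along than N7-C1. For the other member, at the transition state of the tert-butyl member, N7-C1 is less advanced than S5-C3. Do the members part on how far these bonds have come? The two members are about the same in the mean share of their change in bond order that the two forming and breaking bonds have made, the share of its change in bond order that N7-C1 has made, the share of its change in bond order that S5-C3 has made and the synchronicity, all at the transition state. And where on the path does each saddle point stand? The transition state is central in both members.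

That leaves the end of the step. In the drawn products C3-C4 and S5-C8 rise to double bonds, C8-N7 drops from a triple to a double bond and C4-C1 drops to a single bond. What does each member get for this? The reaction energy in electronic energy between the separate, relaxed molecules of the two sides at ωB97M-V/def2-TZVP//B3LYP-D3(BJ)/def2-SVP in the gas phase for the tert-butyl member, -1.6 kcal/mol, is higher than that for the methyl member, -3.2 kcal/mol. A sceptic would still ask about the level that supplied the geometries. The barrier in electronic energy above the reactant at its lowest located minimum at B3LYP-D3(BJ)/def2-SVP in the gas phase for the tert-butyl member, 19.3 kcal/mol, is higher than that for the methyl member, 17.7 kcal/mol.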